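`N#C[C:4]#[N+:9][O-:7].CC/[CH:5]=[CH:1]/C=O`

Two new bonds have to be made in this reaction: C4-C1 forms between the carbon of the nitrile oxide unit and the alpha carbon of the enal, and O7-C5 forms between the oxygen of that unit and the beta carbon of the enal. C4-N9, drawn as a triple bond in the starting molecule, is drawn as a double bond in the product, and C1-C5 drops to a single bond. The nitrile oxide is `N#C[C:4]#[N+:9][O-:7]`. Its three reacting atoms run C4, N9, O7 in a chain; N9 carries a formal positive charge and O7 a formal negative charge. C4 has no hydrogen and bears a cyano group. The second molecule is `CC/[CH:5]=[CH:1]/C=O`, an aldehyde of five carbons whose alkene carbons are C1 and C5, drawn with (E) geometry. C1 carries one hydrogen and the formyl group; C5 carries one hydrogen and the ethyl group.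

The product is `CC[C@@H:5]1[O:7][N:9]=[C:4](C#N)[C@H:1]1C=O`, an isoxazoline. Its ring has five atoms, read round as C5, O7, N9, C4, C1 and back to C5, and it carries no formal charges. All eleven non-hydrogen atoms of the two starting molecules are present in it. The cyano group remains on C4, the ring carbon bonded to N9. The formyl group remains on C1, the ring carbon between C4 and C5, so the carbons bearing the cyano and formyl groups are neighbours. The ethyl group remains on C5, the ring carbon bonded to O7. C1 and C5 are each drawn as stereocentres with one hydrogen. The formyl and cyano groups keep their own multiple bonds as drawn.

A card of this reaction's class is counted over 40 reactions that we have computed ourselves, each with a path that joins its two ends; each is, as drawn, a 1,3-dipolar cycloaddition of a nitrile oxide to an alkene; all of them pair a nitrile oxide with an (E)-1,2-disubstituted alkene, come from parent structures in which the group on the nitrile oxide's carbon and the (E) group on the beta carbon of the enal are varied, and have 9 to 11 non-hydrogen atoms in all. At ωB97M-V/def2-TZVP//B3LYP-D3(BJ)/def2-SVP in the gas phase, all energies are electronic; a barrier counts from the separated molecules. The card's barriers have a median of 11.9 kcal/mol; eight of ten lie between 8.7 kcal/mol and 16.8 kcal/mol. Tried on its own members, each left out in turn, the median of the others misses the calculated barrier by 2.6 kcal/mol on the mean; 45% of these estimates lie within two kcal/mol. This reaction's own estimate, made without it, is 11.8 kcal/mol. The calculation gives a barrier of 13.9 kcal/mol. This barrier lies inside the span in which eight of ten of the card's barriers lie. The estimate is 2.1 kcal/mol too low; this miss is about as large as the card's mean error, 2.6 kcal/mol. At the saddle point, C4-C1 measures 2.07 Å to 2.26 Å in eight of ten of the card's reactions, 2.17 Å by the card's estimate and 2.27 Å in the calculation; O7-C5 measures 2.21 Å to 2.47 Å in eight of ten of the card's reactions, 2.35 Å by the card's estimate and 2.28 Å in the calculation. Judged by how far the bond changes have come, the transition state is early.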